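`CO/[CH:5]=[CH:1]/[CH:9]=[CH:3]/C.C[CH:8]=[O:7]>>CO[C@@H:5]1[CH:1]=[CH:9][C@H:3](C)[O:7][C@H:8]1C`

`C/[CH:3]=[CH:9]/[CH:1]=[CH:5]/CO.C[CH:8]=[O:7]>>C[C@@H:3]1[CH:9]=[CH:1][C@H:5](CO)[C@@H:8](C)[O:7]1`

The pair shown is made of two reactions of a single class: from left to right as drawn, a hetero-Diels-Alder reaction of a diene with a heterodienophile each time.

One group separates the two reactions: the methoxy member bears a methoxy group on C5, bound through its oxygen, and the hydroxymethyl member bears a hydroxymethyl group on C5, bound through its carbon. The left-hand side of each reaction holds two molecules: an open-chain diene, with double bonds C5-C1 and C9-C3 and a methyl group on C3, and an aldehyde, with its double bond C8-O7 and a methyl group on C8. The right-hand side of each holds one molecule, with a ring of six atoms running C5, C1, C9, C3, O7, C8. Two bonds form in both members: C5-C8 joins one end of the diene to the aldehyde carbon, and C3-O7 joins the other end of the diene to the aldehyde oxygen. C5-C1, C9-C3 and C8-O7 each drop to a single bond, and C1-C9 rises to a double bond. The changed group stands directly on C5 on each side: on the left-hand side at a terminus of the diene, next to C1, and on the right-hand side on a ring carbon that carries the new bond C5-C8, next to C1 and C8.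

Two reaction energies within 1.0 kcal/mol of each other are too close to call; otherwise the more negative one is named as the lower; neither the kind of energy nor the medium changes: each number is an electronic reaction energy in the gas phase; either member's reaction energy is a difference between the separate, relaxed molecules of the two sides: right-hand side less left-hand side; the four numbers rest on the structures optimised at B3LYP-D3(BJ)/def2-SVP. The methoxy member's reaction energy at M06-2X/def2-TZVP amounts to -21.7 kcal/mol, the hydroxymethyl member's to -27.8 kcal/mol; the two differ by 6.1 kcal/mol, with the hydroxymethyl member the lower. At ωB97M-V/def2-TZVP the reaction energy of the methoxy member is -22.3 kcal/mol and that of the hydroxymethyl member -27.9 kcal/mol; the two differ by 5.6 kcal/mol, with the hydroxymethyl member the lower. The difference, the hydroxymethyl member's reaction energy less the methoxy member's, is itself a reaction energy: that of a formal exchange, the hydroxymethyl member's reaction run forwards and the methoxy member's run backwards. Putting ωB97M-V/def2-TZVP in place of M06-2X/def2-TZVP shifts the methoxy member's reaction energy by -0.6 kcal/mol and the hydroxymethyl member's by -0.1 kcal/mol; the difference reads -6.1 kcal/mol at M06-2X/def2-TZVP and -5.6 kcal/mol at ωB97M-V/def2-TZVP and so changes by 0.5 kcal/mol. For 527 pairs from 530 reactions of the class, 0.2 kcal/mol is the median size of a difference's change, 0.7 kcal/mol that of a reaction energy's shift; in eight pairs out of ten the change is 0.5 kcal/mol or less; for the 373 pairs that can be ranked at M06-2X/def2-TZVP, the ranking at ωB97M-V/def2-TZVP is the same in 354, reversed in none and too close to call in 19; this pair was itself counted. Looking ahead to the next pair of this class, the difference at M06-2X/def2-TZVP serves as the estimate at ωB97M-V/def2-TZVP, to within 0.5 kcal/mol eight times out of ten; in 354 of the 373 ranked pairs the lower member stays the same; for a single reaction energy the median shift is 0.7 kcal/mol, two times the difference's 0.2 kcal/mol or more; the accuracy of either level is not what these counts test. Held against that rule, this pair's difference changes by 0.5 kcal/mol, within the rule's 0.5 kcal/mol; the ranking is the same both times: the hydroxymethyl member lies lower at M06-2X/def2-TZVP and at ωB97M-V/def2-TZVP.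

How often such an estimate holds was counted on some computed cases of the class; for further cases it may hold less often.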